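`O=C[C:1]([CH:9]=[CH2:8])=[CH2:5].Fc1c(F)c(F)c(C[CH:3]=[O:6])c(F)c1F`

Two bonds to make, C8-C3 and C5-O6, and the step as drawn is this: `O=C[C:1]([CH:9]=[CH2:8])=[CH2:5].Fc1c(F)c(F)c(C[CH:3]=[O:6])c(F)c1F>>O=C[C:1]1=[CH:9][CH2:8][C@H:3](Cc2c(F)c(F)c(F)c(F)c2F)[O:6][CH2:5]1`. Nothing on the drawing breaks.

As drawn, from left to right, this step is a hetero-Diels-Alder reaction of a diene with a heterodienophile.

I read the diene `[CH2:8]=[CH:9][C:1](=[CH2:5])C=O` first. C5 is its methylene end. C5 hangs on C1, and C1 also carries the formyl group. C9 and C8 form the vinyl arm. Now the partner, `[O:6]=[CH:3]Cc1c(F)c(F)c(F)c(F)c1F`. C3 and O6 are the carbon and the oxygen of its formyl group, and C3 carries a methylene link to a pentafluorophenyl ring. I walk round the product ring: C1, C9, C8, C3, O6, C5, and back to C1. Six atoms, good. The drawing settles the rest of the bookkeeping. C9-C1 rises to a double bond. C8-C9 drops to a single bond. C1-C5 drops to a single bond. C3-O6 drops to a single bond.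

Now the calculation. The saddle point and the minima on both sides were optimised at B3LYP-D3(BJ)/def2-SVP in gas phase. The transition state is endo, and its reacting atoms form a ring of six atoms. Every other level here is a single point on those structures. So I have three questions. How high is the barrier at the geometry's own level? What is the reaction energy there? And how far do these numbers differ at each other level?

What follows is electronic energy at B3LYP-D3(BJ)/def2-SVP in the gas phase, with each barrier counted from the separated molecules, wherever nothing else is named.

The step has a barrier of 11.4 kcal/mol at B3LYP-D3(BJ)/def2-SVP in the gas phase, in electronic energy, above the separated molecules. Closing the ring comes with a reaction energy of -32.0 kcal/mol at B3LYP-D3(BJ)/def2-SVP in the gas phase, in electronic energy, between the separate, relaxed molecules of the two sides.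

I keep the structures and take the other levels one after another. I start with the basis set of the geometry's level. What is the barrier now? The calculation has a barrier of 24.5 kcal/mol at B3LYP/def2-SVP//B3LYP-D3(BJ)/def2-SVP in the gas phase, in electronic energy, above the separated molecules. For the two sides it has a reaction energy of -26.1 kcal/mol at B3LYP/def2-SVP//B3LYP-D3(BJ)/def2-SVP in the gas phase, in electronic energy, between the separate, relaxed molecules of the two sides. In electronic energy in the gas phase, the change from B3LYP-D3(BJ)/def2-SVP to B3LYP/def2-SVP//B3LYP-D3(BJ)/def2-SVP raises the barrier, counted from the separated molecules, by 13.1 kcal/mol.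

Next I change the basis set and keep the rest of the geometry's level. Here the step has a barrier of 16.7 kcal/mol at B3LYP-D3(BJ)/def2-TZVP//B3LYP-D3(BJ)/def2-SVP in the gas phase, in electronic energy, above the separated molecules. Closing the ring comes with a reaction energy of -25.8 kcal/mol at B3LYP-D3(BJ)/def2-TZVP//B3LYP-D3(BJ)/def2-SVP in the gas phase, in electronic energy, between the separate, relaxed molecules of the two sides. In electronic energy in the gas phase, the change from B3LYP-D3(BJ)/def2-SVP to B3LYP-D3(BJ)/def2-TZVP//B3LYP-D3(BJ)/def2-SVP raises the barrier, counted from the separated molecules, by 5.3 kcal/mol.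

Now a different functional, on the basis set of the geometry's level. The step has a barrier of 15.3 kcal/mol at ωB97X-D/def2-SVP//B3LYP-D3(BJ)/def2-SVP in the gas phase, in electronic energy, above the separated molecules. The two sides are apart by a reaction energy of -37.6 kcal/mol at ωB97X-D/def2-SVP//B3LYP-D3(BJ)/def2-SVP in the gas phase, in electronic energy, between the separate, relaxed molecules of the two sides. In electronic energy in the gas phase, the change from B3LYP-D3(BJ)/def2-SVP to ωB97X-D/def2-SVP//B3LYP-D3(BJ)/def2-SVP raises the barrier, counted from the separated molecules, by 3.9 kcal/mol.

I keep that functional and change the basis set. What is the barrier now? The calculation has a barrier of 20.3 kcal/mol at ωB97X-D/def2-TZVP//B3LYP-D3(BJ)/def2-SVP in the gas phase, in electronic energy, above the separated molecules. Closing the ring comes with a reaction energy of -32.0 kcal/mol at ωB97X-D/def2-TZVP//B3LYP-D3(BJ)/def2-SVP in the gas phase, in electronic energy, between the separate, relaxed molecules of the two sides. In electronic energy in the gas phase, the change from B3LYP-D3(BJ)/def2-SVP to ωB97X-D/def2-TZVP//B3LYP-D3(BJ)/def2-SVP raises the barrier, counted from the separated molecules, by 8.9 kcal/mol.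

One level remains. The step has a barrier of 18.5 kcal/mol at ωB97M-V/def2-TZVP//B3LYP-D3(BJ)/def2-SVP in the gas phase, in electronic energy, above the separated molecules. The two sides are apart by a reaction energy of -32.7 kcal/mol at ωB97M-V/def2-TZVP//B3LYP-D3(BJ)/def2-SVP in the gas phase, in electronic energy, between the separate, relaxed molecules of the two sides. In electronic energy in the gas phase, the change from B3LYP-D3(BJ)/def2-SVP to ωB97M-V/def2-TZVP//B3LYP-D3(BJ)/def2-SVP raises the barrier, counted from the separated molecules, by 7.1 kcal/mol.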